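At the reactant end of the path, before any bond has started to change, two separate molecules are present: the pyrone `C[c:8]1oc(=O)[cH:7][cH:3][cH:6]1` and the alkyne `CC(=O)[C:5]#[CH:2]`. The step as drawn is `C[c:8]1oc(=O)[cH:7][cH:3][cH:6]1.CC(=O)[C:5]#[CH:2]>>CC(=O)[C:5]1=[CH:2][C@@H:7]2C(=O)O[C@@:8]1(C)[CH:6]=[CH:3]2`. As drawn, from left to right, this step is a Diels-Alder reaction of a 2-pyrone with an alkyne.

The pyrone ring has six atoms: C8, the ring oxygen, the carbonyl carbon, C7, C3 and C6. In a drawing with localised bonds, C7-C3 and C6-C8 are double and C3-C6 is single, and these four carbons form the diene. Its two end atoms differ. C8 bears a methyl group and is bonded directly to the ring oxygen. C7 bears a hydrogen and is bonded directly to the carbonyl carbon of the lactone. The inner atoms C3 and C6 each bear a hydrogen.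

The alkyne is also unsymmetrical. C5 bears an acetyl group, and C2 is the terminal carbon, with a hydrogen. The labels pair the ends as follows: C7 meets C2 and C8 meets C5. The two hydrogen-bearing carbons are thus joined, and so are the carbon with the methyl group and the carbon with the acetyl group.

Two bonds form in this step, C7-C2 and C8-C5, and no bond breaks as drawn. The other bonds of the reacting atoms are redrawn. C7-C3 drops to a single bond, and C6-C8 drops to a single bond. C3-C6 rises to a double bond. C2-C5, a triple bond in the alkyne, is a double bond in the product.

The product is `CC(=O)[C:5]1=[CH:2][C@@H:7]2C(=O)O[C@@:8]1(C)[CH:6]=[CH:3]2`, a bicyclic lactone in which C7 and C8 are the bridgeheads. Three bridges of two atoms each link them: the lactone bridge of carbonyl carbon and oxygen, the C3-C6 bridge, and the C2-C5 bridge. The lactone group is still intact in this structure. C7 now carries its hydrogen, the carbonyl carbon, C2 and C3. C8 carries its methyl group, the ring oxygen, C5 and C6. Both atoms are stereocentres, and the acetyl group stays on C5, next to the bridgehead C8.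

Energies are electronic, at B3LYP-D3(BJ)/def2-SVP in the gas phase, counted from the complex of the two partners; how far a bond has come means the share made of its change in Wiberg bond order between the path's two ends. The step has a barrier of 25.2 kcal/mol and a reaction energy of -28.0 kcal/mol. The saddle point in numbers: C7-C2 2.03 Å (bond order 0.44) and C8-C5 2.43 Å (bond order 0.24). The 375 steps of its class, computed alike, have a median of 33% for how far the two forming bonds have come at the saddle point, and eight of ten lie between 31% and 34%; here it is 34% on the mean: this step lies at the upper edge of that span, within a point of its end. These steps split at their median reaction energy, -32.2 kcal/mol: the more downhill half has its saddle points at a median of 32%, the other half at 34%: in this class the bonds have come less far at the saddle points of the more downhill steps; this step is of the less downhill half. From class to class: of the 167 classes computed alike, the third whose median reaction energies are the most downhill (-107.9 kcal/mol to -35.0 kcal/mol) has its classes' saddle points at a median of 26%, the middle third 39%, the third at the uphill end (-7.8 kcal/mol to +38.4 kcal/mol) 51%; this step's class, at -32.2 kcal/mol, is of the middle third; for related steps textbooks know this direction, the more downhill the earlier the saddle point, as the Hammond postulate. Eight of ten or more of the steps of this step's class keep within 2 points of its median; allow for as much on a next step of the class; less far the more downhill that next step is.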